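How far does the barrier of this step shift between two kinds of calculation, and what do I allow for on a next step of the same class?

Good question; let us begin with what the drawing shows. The reaction is `CC(C)(C)[N+:3](=[CH2:4])[O-:2].CS[C:6]#[CH:9]>>CS[C:6]1=[CH:9][CH2:4][N:3](C(C)(C)C)[O:2]1`. As drawn, from left to right, this step is a 1,3-dipolar cycloaddition of a nitrone to an alkyne.

Take the nitrone, `CC(C)(C)[N+:3](=[CH2:4])[O-:2]`, one atom at a time. N3 carries a tert-butyl group, a formal positive charge and a double bond to C4. C4 is a methylene end: besides N3, it bears two hydrogens. O2 sits on N3 through a single bond and carries a formal negative charge. The carbon of the tert-butyl group that is bonded to N3 bears three methyl groups.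

Now the alkyne, `CS[C:6]#[CH:9]`. C6 and C9 are joined by a triple bond. C9 is the terminal carbon and bears one hydrogen. C6 bears a sulfur atom, and that sulfur carries a methyl group, which puts a methylthio group directly on a reacting atom.

Which bonds change? Two bonds form between the molecules: C4 of the nitrone joins C9 of the alkyne, so C4-C9 forms, and O2 joins C6, so O2-C6 forms. C4-N3 drops to a single bond. C9-C6 drops from a triple to a double bond. At the saddle point the reacting atoms O2, N3, C4, C9 and C6 form a ring of five atoms.

In the product, `CS[C:6]1=[CH:9][CH2:4][N:3](C(C)(C)C)[O:2]1`, a new five-membered ring holds nitrogen and oxygen side by side. C6 now bears O2 and the methylthio group, C9 keeps its hydrogen, and the formal charges are gone.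

On geometries from B3LYP-D3(BJ)/def2-SVP throughout: electronic energies in the gas phase, with barriers from the separated molecules. This step's barrier reads 13.0 kcal/mol at B3LYP/def2-SVP and 5.3 kcal/mol at B3LYP-D3(BJ)/def2-SVP, a move by -7.7 kcal/mol. That move has a median of -7.7 kcal/mol in its class (194 steps computed alike) and runs from -9.1 kcal/mol to -6.1 kcal/mol in eight of ten: this step lies inside that span. A next step of this class computed alike: its barrier at B3LYP/def2-SVP plus the class's median, give or take 1.6 kcal/mol, is what to expect at B3LYP-D3(BJ)/def2-SVP: it held in eight of ten or more of these steps. For this step the sum is 5.3 kcal/mol and the barrier at B3LYP-D3(BJ)/def2-SVP 5.3 kcal/mol: 0.0 kcal/mol apart, within the allowance; taken as it is, the barrier at B3LYP/def2-SVP misses that at B3LYP-D3(BJ)/def2-SVP by 7.7 kcal/mol; this step is one of the 194 steps counted.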